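Take the structures as drawn, and you can read off which groups sit on the reacting atoms: `CC(=O)OC[N+:7](=[CH2:5])[B-:6](F)(F)[CH2:3]/[CH:1]=[CH:8]/C>>CC(=O)OC[N:7]([CH2:5][C@H:8](C)[CH:1]=[CH2:3])[B:6](F)F`. As drawn, from left to right, this step is a transfer of the allyl group from boron to the imine carbon within the adduct of an allylborane with an imine, over a ring of six, giving an aminoborane.

What do you see at nitrogen? N7 carries a formal positive charge, a double bond to the methylene carbon C5, an acetoxymethyl group and the boron atom B6. And at boron? B6 carries a formal negative charge, two fluorines and the methylene carbon C3. C3 is bonded to C1, and C1 and C8 share a trans double bond. C1 bears one hydrogen; C8 bears one hydrogen and a methyl group.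

Which bonds must change? C8-C5 forms and C3-B6 breaks. C1-C3 rises to a double bond, C8-C1 drops to a single bond, and N7-C5 drops to a single bond. At the saddle point the reacting atoms form a ring of six atoms, a chair.

What is new in the product? C8 now bears its methyl group, one hydrogen, C5 and a vinyl group made of C1 and C3. Nitrogen and boron carry no formal charge, and B6 is bonded to two fluorines and N7 alone.

B3LYP-D3(BJ)/def2-SVP for energies, geometries and harmonic frequencies alike, an ideal gas at 298.15 K and 1 atm; in this class one molecule passes through the saddle point, and barriers count from the reactant at its lowest located minimum. The Gibbs free energy of activation is the electronic barrier plus the changes in zero-point energy and thermal enthalpy, plus the entropy term, which is minus the temperature times the change in entropy. This step has an electronic barrier of 2.8 kcal/mol; in free energy it stands at 4.5 kcal/mol: a correction of +1.7 kcal/mol. The corrections of 192 counted steps of the class have a median of +1.6 kcal/mol; four fifths lie from +1.0 kcal/mol to +2.4 kcal/mol; the step told here lies inside that range. An estimate for a further step of the class: its electronic barrier and 1.6 kcal/mol on top, give or take 0.8 kcal/mol; at least four counted steps in five bear that out. Here: 4.4 kcal/mol by the sum, 4.5 kcal/mol by the calculation: 0.1 kcal/mol apart, inside the margin.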